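Start with what you can read off the drawing: `CCC[N+:4]([BH-:5](C)C)=[CH2:8]>>CCC[N:4]([B:5](C)C)[CH3:8]`. What sits at the reacting atoms? B5 carries two methyl groups and the hydrogen H5, has a formal negative charge, and is bonded to N4. N4 carries a propyl group and a formal positive charge, and it is doubly bonded to C8, a methylene end with two hydrogens of its own. The step drawn here, read from left to right, is a hydride shift from boron to carbon in the Lewis adduct of a borane and an imine. The step starts from the Lewis adduct of the borane and the imine, and the B-N bond stays; the saddle point and the path are computed here for that adduct alone, in the gas phase. Which bonds change? B5-H5 breaks and H5-C8 forms, while C8-N4 drops to a single bond. And what is new in the product? C8 now bears three hydrogens, the former H5 among them, as a methyl group on N4. B5 bears three groups, and the molecule has no formal charges. Gas phase, electronic energies, barriers from the reactant at its lowest located minimum; the geometries come from B3LYP-D3(BJ)/def2-SVP. From M06-2X/def2-TZVP to ωB97M-V/def2-TZVP this step's barrier goes from 28.4 kcal/mol to 27.5 kcal/mol: by -0.9 kcal/mol. Of its class 108 steps are computed alike: for them that move has a median of -0.5 kcal/mol, and eight of ten lie between -0.9 kcal/mol and +0.3 kcal/mol: this step lies at the lower edge of that span. In the median the class hardly moves, by -0.5 kcal/mol: what matters is the allowance; for a next step computed alike, put the ωB97M-V/def2-TZVP barrier at the M06-2X/def2-TZVP barrier plus the class's median, allowance 0.8 kcal/mol: the sum lay that near in eight of ten or more of the steps counted. Before anything is added, this step's two barriers stand 0.9 kcal/mol apart; the sum with the median, 27.9 kcal/mol, is 0.4 kcal/mol off, within the allowance. This step belongs to the 108 steps counted.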